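Take nothing on trust here, not even the drawing, and begin at the reactant end of the path, where every bond is still as drawn. The reaction reads `[N-:1]=[N+:7]=[O:6].CCC[C:4](C)=[CH2:3]>>CCC[C@:4]1(C)[O:6][N:7]=[N:1][CH2:3]1`. As drawn, from left to right, this step is a 1,3-dipolar cycloaddition of nitrous oxide to an alkene.

Check the left side atom by atom. In `[N-:1]=[N+:7]=[O:6]` the chain runs from N1 through N7 to O6, with a double bond drawn on each side of N7. N1 carries the formal negative charge and N7 the formal positive charge. In `CCC[C:4](C)=[CH2:3]` the double bond joins C3, a methylene end, to C4, and C4 also bears a methyl group and a propyl chain. Now the right side, `CCC[C@:4]1(C)[O:6][N:7]=[N:1][CH2:3]1`. Walk round its ring and count: C4, O6, N7, N1, C3, five atoms in all. Two bonds form to close it, O6-C4 and N1-C3. The drawing therefore sends O6 to the carbon with the two alkyl groups and N1 to the methylene end. C4-C3 drops to a single bond. O6-N7 drops to a single bond as well. The propyl chain looks the same on both sides.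

Two conventions must stand before any number is allowed in. Unless something else is named, an energy here is an electronic energy at B3LYP-D3(BJ)/def2-SVP in the gas phase and a barrier is counted from the complex of the two partners. Likewise, charges are IAO charges and bond orders are Wiberg bond orders in the IAO basis.

What separates O6 from C4, and N1 from C3, at the opening of the stretch in which the bonds change? 2% of the way along the stretch of the path in which the bonds change, the electronic energy at B3LYP-D3(BJ)/def2-SVP in the gas phase lies 14.1 kcal/mol above the complex of the two partners; O6-C4 measures 2.49 Å (bond order 0.05), N1-C3 measures 2.45 Å (0.06).

Where along that stretch does the transition state lie? The transition state lies at 43% of the stretch of the path in which the bonds change. And how high is it? The calculation finds a barrier that comes to 25.7 kcal/mol in electronic energy above the complex of the two partners at B3LYP-D3(BJ)/def2-SVP in the gas phase. Beside it stands a barrier that comes to 30.1 kcal/mol in electronic energy above the complex of the two partners at ωB97M-V/def2-TZVP//B3LYP-D3(BJ)/def2-SVP in the gas phase.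

A sceptic still asks for the bonds themselves. How far have the two forming bonds changed at the transition state? At the transition state the two forming bonds stand, on average, at 38% of their change in bond order; under 40% counts as early and over 60% as late, so it is early; the per cent of the stretch measures something else, the place on the way. Along the path the bonds change in one stage.

What do O6-C4 and N1-C3 measure on the product side of the transition state? 73% of the way along the stretch of the path in which the bonds change, the electronic energy at B3LYP-D3(BJ)/def2-SVP in the gas phase lies 14.6 kcal/mol above the complex of the two partners; O6-C4 measures 1.88 Å (bond order 0.59), N1-C3 measures 1.67 Å (0.83). From the point at 73% of that stretch the energy has 20.1 kcal/mol yet to fall to the minimum at the product end of the path. The calculation gives a reaction energy that comes to -5.5 kcal/mol in electronic energy between the minima at the two ends of the path at B3LYP-D3(BJ)/def2-SVP in the gas phase.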